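For the step `CC/[N:7]=[C:5](\C)[N:1](C(F)F)[C:9](C)=O>>CC[N:7](/[C:5](C)=[N:1]/C(F)F)[C:9](C)=O`, what are the height of the barrier, the lengths of the two partial bonds at C9 and the position of the transition state along the path?

On seeing the structures, the forecaster pictured C9 as transiently tetrahedral-like, with two partial carbon-nitrogen bonds. As drawn, from left to right, this step is a 1,3-shift of an acyl group between the two nitrogens of an amidine.

The structures can be read directly. In `CC/[N:7]=[C:5](\C)[N:1]([C:9](C)=O)C(F)F` the acetyl group stands on N1, which also bears the difluoromethyl group. N7 bears the ethyl group and is joined to C5 by the drawn double bond. C5 carries a methyl group and stands between the two nitrogens. In `CC[N:7]([C:9](C)=O)/[C:5](C)=[N:1]/C(F)F` the acetyl group stands on N7, and the difluoromethyl group remains on N1. C9-N7 forms and C9-N1 breaks. C5-N7 drops to a single bond, and N1-C5 rises to a double bond.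

The forecaster reasoned that the difluoromethyl group would pull electron density from N1. It inferred that the acetyl group would be relatively loosely bound to that nitrogen. The forecaster argued that the amide on N1 would not be strongly stabilised. It reasoned that N7 would offer its lone pair for attack on C9. Its ethyl group was thought to act as a donor. The forecaster concluded that moving the acetyl group to the alkylated nitrogen should give a better-conjugated amide. It assumed that the difluoromethyl group would be less costly on the imine nitrogen of the product. The forecaster argued that the cyclic geometry and the cost of breaking a true amide bond should both add to the barrier. The forecaster guessed a figure for the barrier and for each of the two partial bonds. It pictured both partial bonds as well developed at the transition state. The forecaster judged that the two would be nearly balanced, and that the transition state would be central.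

The answer now passes to the calculation, starting with the energies. Here the level is M06-2X/def2-TZVP//B3LYP-D3(BJ)/def2-SVP in the gas phase, energies are told in free energy (harmonic, 1 atm) and a barrier is measured from the reactant at its lowest located minimum, save where something else is named. Across the whole step the calculation arrives at a -2.7 kcal/mol reaction energy at M06-2X/def2-TZVP//B3LYP-D3(BJ)/def2-SVP in the gas phase, in free energy (harmonic, 1 atm), between the reactant and the product, each at its lowest located minimum. Between those two ends the molecule has to pass a 28.1 kcal/mol barrier at M06-2X/def2-TZVP//B3LYP-D3(BJ)/def2-SVP in the gas phase, in free energy (harmonic, 1 atm), above the reactant at its lowest located minimum. The blind forecast of 27.0 kcal/mol for the barrier in free energy (harmonic, 1 atm) above the reactant at its lowest located minimum at M06-2X/def2-TZVP//B3LYP-D3(BJ)/def2-SVP in the gas phase turned out 1.1 kcal/mol too low, which counts as a hit.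

The geometry of the saddle point comes next, starting with the bond that is lost. The acetyl group starts out with a C9-N1 distance of 1.42 Å at the reactant end of the path, and the optimised transition state has a C9-N1 distance of 1.73 Å at the transition state. The forecast of 1.85 Å for C9-N1 turned out 0.12 Å too long, which counts as a hit.

On the side of the incoming nitrogen, the optimised structure has a C9-N7 distance of 1.79 Å, and the path ends at a C9-N7 distance of 1.42 Å at the product end of the path. The blind forecast of 2.00 Å for C9-N7 at the transition state turned out 0.21 Å too long.

The remaining question is the position of the transition state, and the electronic description of the bonds can answer it. The charges are IAO charges and the bond orders are of Wiberg's kind, in the IAO basis, at B3LYP-D3(BJ)/def2-SVP. Around the acetyl carbon, the saddle point carries C9-N7 with a bond order of 0.51 at the transition state and C9-N1 with a bond order of 0.57. The two bonds from C5 to the nitrogens appear there as N1-C5 with a bond order of 1.27 and C5-N7 with a bond order of 1.56. C9-N1 and C9-N7 are about equally far along at the transition state, and on average the two forming and breaking bonds stand at 47% of their change in bond order at the transition state. The calculation assigns the step a synchronicity of 1.00 at the transition state. Concerning the place of this saddle point on the path, the blind forecast that the transition state would be central holds: this is a central transition state.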